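`CC/[CH:9]=[CH:3]/[CH:2]=[CH2:8].O=[N+]([O-])[C:1]#[C:4]C(F)(F)F>>CC[C@@H:9]1[CH:3]=[CH:2][CH2:8][C:1]([N+](=O)[O-])=[C:4]1C(F)(F)F`

`CO/[CH:9]=[CH:3]/[CH:2]=[CH2:8].O=[N+]([O-])[C:1]#[C:4]C(F)(F)F>>CO[C@H:9]1[CH:3]=[CH:2][CH2:8][C:1]([N+](=O)[O-])=[C:4]1C(F)(F)F`

Each of the two reactions drawn here, read from left to right, is a Diels-Alder reaction with an alkyne as the dienophile.

The single change between the two structures is the group on C9: the ethyl member carries an ethyl group there, and the methoxy member carries a methoxy group, bound to C9 through its oxygen. The rest of the two drawings is identical. Each diene is an open chain of four carbons, C8, C2, C3 and C9, with the double bonds C8-C2 and C3-C9 joined through the single bond C2-C3; C8 is an unsubstituted methylene end. The partner in both members is an alkyne whose triple bond C1-C4 lies between two carbons that each carry one group: a nitro group on C1 and a trifluoromethyl group on C4. Two bonds form, C8-C1 and C9-C4, joining the ends of the diene to the two alkyne carbons. No bond breaks: C8-C2 drops to a single bond, C3-C9 drops to a single bond, C2-C3 rises to a double bond, and C1-C4 drops to a double bond. The varied group stands directly on an atom that gains a bond, the diene end that is bonded to C4 in the product. Each product is a six-membered carbon ring made of C9, C3, C2, C8, C1 and C4, with the ring double bonds C2-C3 and C1-C4. C8 is a ring methylene, and C9 is a ring carbon that holds one hydrogen and the varied group.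

The barriers are given in electronic energy, in the gas phase; gaps of 1.0 kcal/mol or less are left uncalled; either member's barrier starts from the separated molecules; both levels use one set of geometries, optimised at B3LYP-D3(BJ)/def2-SVP.

For the ethyl member the barrier at M06-2X/def2-TZVP is 8.2 kcal/mol, for the methoxy member it is 6.4 kcal/mol; the gap is 1.8 kcal/mol, and the lower barrier is the methoxy member's.

The ethyl member comes to a barrier of 8.2 kcal/mol at ωB97M-V/def2-TZVP, the methoxy member to one of 6.7 kcal/mol; between the two lies a gap of 1.5 kcal/mol, the methoxy member being the lower.

The barriers move by 0.0 kcal/mol for the ethyl member and by +0.3 kcal/mol for the methoxy member between M06-2X/def2-TZVP and ωB97M-V/def2-TZVP: the gap (the methoxy member's barrier less the ethyl member's) goes from -1.8 kcal/mol to -1.5 kcal/mol and so moves by 0.3 kcal/mol.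

Over 107 counted pairs, made of 150 reactions of this class, by size, the median move is 0.3 kcal/mol for a barrier and 0.2 kcal/mol for a gap, and eight gaps of ten move by 0.3 kcal/mol or less; of the 65 pairs whose gap is called at M06-2X/def2-TZVP, the order at ωB97M-V/def2-TZVP is the same in 62, the reverse in none and too close to call in 3; this pair is among those counted.

When a further pair of the class is taken up, the gap at ωB97M-V/def2-TZVP is usually found within 0.3 kcal/mol of the gap at M06-2X/def2-TZVP; a barrier by itself moves by 0.3 kcal/mol in the median, more than a gap (0.2 kcal/mol) but less than twice as far; these numbers leave aside how near either level comes to the truth.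

Worked on this pair: a move of 0.3 kcal/mol, within the allowance of 0.3 kcal/mol; the order of the two holds, with the methoxy member the lower at M06-2X/def2-TZVP as at ωB97M-V/def2-TZVP.

How often such an estimate holds was counted on some computed cases of the class; for further cases it may hold less often.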